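`COc1ccc([N:5]=[N+:9]=[N-:4])cc1.C[C:6]#[C:1]Br`

As drawn, the azide nitrogen N5 carries a para-methoxyphenyl group, and the two alkyne carbons carry one substituent each, a methyl group on C6 and a bromine atom on C1: `COc1ccc([N:5]=[N+:9]=[N-:4])cc1.C[C:6]#[C:1]Br>>COc1ccc(-[n:5]2[n:9][n:4][c:1](Br)[c:6]2C)cc1`. The step drawn here, read from left to right, is a 1,3-dipolar cycloaddition of an azide to an alkyne. The azide `COc1ccc([N:5]=[N+:9]=[N-:4])cc1` is a chain of three nitrogen atoms attached to the benzene ring through N5, and the methoxy group stands para to that nitrogen. In this chain N5 is doubly bonded to the central atom N9, and N9 is doubly bonded to the end atom N4. N9 carries a formal positive charge and N4 a formal negative charge. The alkyne `C[C:6]#[C:1]Br` has three carbon atoms: the methyl carbon, C6 and C1. The triple bond C6-C1 joins the methyl-bearing carbon to the bromine-bearing carbon. The two ends of that triple bond carry different groups, and the two ends of the azide differ as well, so two pairings of the ends can be drawn. The pairing drawn here joins the aryl-bearing nitrogen to the methyl-bearing carbon and the end nitrogen to the bromine-bearing carbon. Two bonds form: N5-C6 and N4-C1. In the same step, the bonds N5-N9 and N9-N4, drawn double in the azide, become ring bonds, and the triple bond C6-C1 becomes a ring bond as well. Every atom of the two reactants is found in the product `COc1ccc(-[n:5]2[n:9][n:4][c:1](Br)[c:6]2C)cc1`. New in it is a five-membered triazole ring of N5, N9, N4, C1 and C6, in which N5 bears the para-methoxyphenyl group, C6 the methyl group and C1 the bromine atom. Both barriers are electronic energies in the gas phase, counted from the separated molecules, on geometries from B3LYP-D3(BJ)/def2-SVP. This step's barrier is 24.1 kcal/mol at M06-2X/def2-TZVP and 20.9 kcal/mol at ωB97M-V/def2-TZVP: it moves by -3.2 kcal/mol. Eight of ten of the 125 steps of its class computed alike show a move between -3.2 kcal/mol and -2.3 kcal/mol, with a median of -2.7 kcal/mol: this step lies at the lower edge of that span. What to allow for on a next step of this class computed alike: 0.5 kcal/mol around the barrier at M06-2X/def2-TZVP with the class's median added, as in eight of ten or more of these steps. Held against this step: the sum, 21.4 kcal/mol, lies 0.5 kcal/mol from the barrier at ωB97M-V/def2-TZVP, 20.9 kcal/mol: inside the allowance.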